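Notes to self on one saddle point and its many barriers. The bonds to make and break, as drawn: `c1cc([N+:6]([CH-:8][CH:7]=[CH2:2])=[CH2:9])co1>>c1cc([N:6]2[CH:8]=[CH:7][CH2:2][CH2:9]2)co1`. C9-C2 forms, and no bond is drawn as breaking outright. C8-C7 rises to a double bond. N6-C9 drops to a single bond, and so does C7-C2. In the reactant N6 bears the formal plus charge and C8 the formal minus charge; the product has neither. The furan ring on N6 is drawn alike on both sides. The product has a five-membered ring containing the nitrogen.

The step drawn here, read from left to right, is a 1,5-electrocyclisation of a C-vinyl azomethine ylide.

What is open: how high is the barrier to this closure? Once I have one figure, how does it move with the kind of energy? What happens with another method on the same geometries, and what happens with a solvent model?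

For the reference point, barriers are counted from the reactant at its lowest located minimum; unless something else is named they are given in electronic energy, in the gas phase, at ωB97M-V/def2-TZVP//B3LYP-D3(BJ)/def2-SVP. On that footing the closure has a 7.0 kcal/mol barrier in electronic energy above the reactant at its lowest located minimum at ωB97M-V/def2-TZVP//B3LYP-D3(BJ)/def2-SVP in the gas phase.

Now the ladder of energy kinds. The next rung is a 7.3 kcal/mol barrier in electronic energy with zero-point energy above the reactant at its lowest located minimum at ωB97M-V/def2-TZVP//B3LYP-D3(BJ)/def2-SVP in the gas phase. The enthalpy of activation is the enthalpy of the transition state minus that of the reactant, meaning the electronic energy difference corrected for zero-point and thermal energy. For this step the calculation has a 6.6 kcal/mol barrier in enthalpy above the reactant at its lowest located minimum at ωB97M-V/def2-TZVP//B3LYP-D3(BJ)/def2-SVP in the gas phase. The free-energy rungs begin with an 8.0 kcal/mol barrier in free energy (harmonic, 1 atm) above the reactant at its lowest located minimum at ωB97M-V/def2-TZVP//B3LYP-D3(BJ)/def2-SVP in the gas phase. Treating the low modes differently brings a 7.9 kcal/mol barrier in free energy (low modes after Grimme, 1 atm) above the reactant at its lowest located minimum at ωB97M-V/def2-TZVP//B3LYP-D3(BJ)/def2-SVP in the gas phase. Changing the standard state brings an 8.0 kcal/mol barrier in free energy (harmonic, 1 M) above the reactant at its lowest located minimum at ωB97M-V/def2-TZVP//B3LYP-D3(BJ)/def2-SVP in the gas phase. With both changes in place, the closure has a 7.9 kcal/mol barrier in free energy (low modes after Grimme, 1 M) above the reactant at its lowest located minimum at ωB97M-V/def2-TZVP//B3LYP-D3(BJ)/def2-SVP in the gas phase.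

Next, keep the geometries and swap the method. The barrier in electronic energy above the reactant at its lowest located minimum in the gas phase, always with the saddle point and the minima on both sides as optimised at B3LYP-D3(BJ)/def2-SVP, comes to 8.8 kcal/mol at B3LYP-D3(BJ)/def2-SVP, 9.2 kcal/mol at B3LYP-D3(BJ)/def2-TZVP, 7.8 kcal/mol at M06-2X/6-31G(d) and 7.0 kcal/mol at ωB97M-V/def2-TZVP. Taking one swap at a time, in electronic energy in the gas phase, the change from B3LYP-D3(BJ)/def2-SVP to B3LYP-D3(BJ)/def2-TZVP//B3LYP-D3(BJ)/def2-SVP moves the barrier, counted from the reactant at its lowest located minimum, by 0.4 kcal/mol, which counts as about the same. For the other swap, in electronic energy in the gas phase, the change from B3LYP-D3(BJ)/def2-SVP to M06-2X/6-31G(d)//B3LYP-D3(BJ)/def2-SVP moves the barrier, counted from the reactant at its lowest located minimum, by 1.0 kcal/mol, which counts as about the same.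

Solvent goes last, with two continuum models for each of two solvents. Going from the gas phase to a conductor-like polarizable continuum model of acetonitrile at B3LYP-D3(BJ)/def2-SVP, in electronic energy, moves the barrier, counted from the reactant at its lowest located minimum, by 0.3 kcal/mol, which counts as about the same. Switching the model, going from the gas phase to the SMD (solvation model based on density) continuum model of acetonitrile at B3LYP-D3(BJ)/def2-SVP, in electronic energy, moves the barrier, counted from the reactant at its lowest located minimum, by 0.8 kcal/mol, which counts as about the same. For the second solvent, going from the gas phase to a conductor-like polarizable continuum model of toluene at B3LYP-D3(BJ)/def2-SVP, in electronic energy, moves the barrier, counted from the reactant at its lowest located minimum, by 0.1 kcal/mol, which counts as about the same. With its other model, going from the gas phase to the SMD (solvation model based on density) continuum model of toluene at B3LYP-D3(BJ)/def2-SVP, in electronic energy, moves the barrier, counted from the reactant at its lowest located minimum, by 0.4 kcal/mol, which counts as about the same.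

Last, where the step leads. The closure has a reaction energy of -42.1 kcal/mol in electronic energy between the minima at the two ends of the path at B3LYP-D3(BJ)/def2-SVP in the gas phase. The step shows a reaction energy of -48.0 kcal/mol in electronic energy between the minima at the two ends of the path at ωB97M-V/def2-TZVP//B3LYP-D3(BJ)/def2-SVP in the gas phase.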